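How high is the barrier when this ring gives up its sulfur dioxide, and what margin do I keep on a further step of the same sort?

Read the groups off the drawing, `N#Cc1ccc([C:6]2=[CH:4][CH:3]=[CH:9][CH2:7][S:10](=O)(=O)[CH2:1]2)cc1>>N#Cc1ccc([C:6](/[CH:4]=[CH:3]\[CH:9]=[CH2:7])=[CH2:1])cc1.O=[S:10]=O`: S10 bears two oxygens, each doubly bonded, and sits between two methylene carbons, C1 and C7.

As drawn, from left to right, this step is a cheletropic loss of sulfur dioxide from a 2,7-dihydrothiepine 1,1-dioxide to a hexa-1,3,5-triene whose middle double bond is cis along the chain.

The reactant is a seven-membered ring of one sulfur and six carbons. Beside C1 stands C6, which carries a phenyl ring with a cyano group at its para position, and C6 is doubly bonded to C4. C4 is singly bonded to C3, C3 is doubly bonded to C9, and C9 is singly bonded to C7, which closes the ring through S10. C4, C3 and C9 each bear one hydrogen.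

Two bonds break, C7-S10 and C1-S10, and S10 leaves with its two oxygens as sulfur dioxide. In the open chain of six carbons, C6-C1 rises to a double bond, C3-C4 rises to a double bond, and C7-C9 rises to a double bond. C4-C6 drops to a single bond, and C9-C3 drops to a single bond. C1 and C7 are now the two methylene ends of the chain, each doubly bonded to its one carbon neighbour.

One level throughout, B3LYP-D3(BJ)/def2-SVP, geometries and harmonic frequencies included; 298.15 K, an ideal gas at 1 atm; in this class one molecule passes through the saddle point; each barrier is taken from the reactant at its lowest located minimum.

Zero-point energy, thermal enthalpy and entropy all change on the way up; the first two changes, and minus the temperature times the third, make the electronic barrier a free energy of activation.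

This step has an electronic barrier of 21.3 kcal/mol; in free energy it stands at 17.3 kcal/mol: a correction of -4.0 kcal/mol.

Taken alone the entropy term amounts to -1.9 kcal/mol; with one molecule, translation is kept and rotation nearly so, and what changes is vibration.

Four in five of 109 counted steps of the class show a correction from -4.7 kcal/mol to -3.1 kcal/mol, median -4.0 kcal/mol; this step's correction lies inside that range.

With only the electronic barrier of a further step in hand: take off 4.0 kcal/mol, keep 0.9 kcal/mol as margin; at least four of five counted steps lay inside.

For this step the median correction gives 17.3 kcal/mol, the computed barrier 17.3 kcal/mol: a gap of 0.0 kcal/mol, inside the margin. On the same geometries the more reliable ωB97M-V/def2-TZVP gives this step an electronic barrier of 38.1 kcal/mol.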